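Bonds to make and break, with the labels of `C[Si](C)(C)[C:1]1=[N:4][C@@H:8](C)[CH2:5]1>>C[Si](C)(C)[C:1](=[CH2:5])/[N:4]=[CH:8]/C`. C5-C8 breaks. C5-C1 rises to a double bond. N4-C8 rises to a double bond. C1-N4 drops to a single bond.

So C5-C8 is the one bond that breaks, and no bond forms between atoms that start apart; the other three changes only move double-bond positions among atoms already joined. Note to self: walk round the ring atom by atom, it catches slips.

The reactant is a four-membered ring made of C1, N4, C8 and C5. C1 carries the trimethylsilyl group and is double-bonded to N4. C8 carries a methyl group and one hydrogen, and it is a stereocentre as drawn. C5 is a ring methylene, joined to C1 and C8.

Now the product. It has no ring, just an open chain. C1 keeps its three neighbours, N4, C5 and the silicon of the trimethylsilyl group, and its double bond now goes to C5. N4 keeps C1 and C8 as neighbours, and its double bond now goes to C8. C8 ends up with N4, its methyl group and its hydrogen, and it is no stereocentre any more. C5 ends up as a methylene end, with C1 and its two hydrogens. The chain reads methylene, C1, N4, C8, methyl, with double bonds at C5-C1 and N4-C8 joined through the single bond C1-N4. As drawn, C1 and the methyl group stand trans across N4-C8. The trimethylsilyl group rides along untouched. Reactant and product are isomers, so nothing enters or leaves.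

How high is the barrier to opening this ring?

No structure was relaxed in a solvent: each number there rests on single points at the gas-phase geometries and is set against the gas phase; energies are electronic, at B3LYP-D3(BJ)/def2-SVP, the barrier counted from the minimum at the reactant end of the path; 0.5 kcal/mol or less counts as about the same.

For this ring opening the calculation gives a barrier of 31.5 kcal/mol in the gas phase.

In acetonitrile the conductor-like model raises the barrier by 0.3 kcal/mol and SMD raises it by 0.9 kcal/mol: the first counts as about the same as in the gas phase.

In toluene the conductor-like model raises the barrier by 0.1 kcal/mol and SMD raises it by 0.7 kcal/mol: the first counts as about the same as in the gas phase.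

Between the two solvents in the conductor-like model the barrier differs by 0.2 kcal/mol, which counts as about the same.

Charges are IAO charges.

The labelled atoms are C1 with the trimethylsilyl group, N4, C8 with the methyl group and the methylene carbon C5, and the bonds that change at them are C5-C8, C5-C1, N4-C8 and C1-N4.

Signs aside, the labelled atoms bear about as much charge at the transition state as at the reactant end of the path.

Take 100 steps computed alike whose labelled atoms bear about as much charge, signs aside, at the transition state: acetonitrile in the conductor-like model lowers the barrier in 51 of them, leaves it about the same in 33 and raises it in 16; this step is among the 33 with about the same barrier; in SMD acetonitrile raises this step's barrier.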